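In `C/[CH:2]=[CH:5]/[CH2:8][SiH2:9]c1cccc([N+](=O)[O-])c1>>C[C@H:2]([CH:5]=[CH2:8])[SiH2:9]c1cccc([N+](=O)[O-])c1`, the bond Si9-C2 has to form and the bond Si9-C8 has to break. I read the drawing as I would read any substrate. On the left, silicon sits on the methylene end C8, and the double bond lies between C5 and C2, with the methyl group on C2. On the right, silicon sits on C2, which keeps its methyl group and its hydrogen. C5-C2 drops to a single bond, and C8-C5 rises to a double bond, which leaves a terminal vinyl group. The silicon keeps its two hydrogens and its ring with the nitro group, and neither of those is touched.

The step drawn here, read from left to right, is a 1,3-silyl shift of an allylsilane.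

The saddle point and the minima on both sides were optimised at B3LYP-D3(BJ)/def2-SVP, and each of the other levels here is a single point on those geometries. How high is the pass between the two sides? How far apart do the levels put that number? And what separates the two ends of the path?

Energies are given in electronic energy at B3LYP-D3(BJ)/def2-SVP in the gas phase, unless something else is named, and a barrier is counted from the reactant at its lowest located minimum. The starting figure for this step is a barrier in electronic energy above the reactant at its lowest located minimum at B3LYP-D3(BJ)/def2-SVP in the gas phase that comes to 49.8 kcal/mol. Changing the basis set alone, the calculation arrives at a barrier in electronic energy above the reactant at its lowest located minimum at B3LYP-D3(BJ)/6-31G(d)//B3LYP-D3(BJ)/def2-SVP in the gas phase that comes to 49.1 kcal/mol. Changing both the functional and the basis set brings a barrier in electronic energy above the reactant at its lowest located minimum at M06-2X/6-311+G(d,p)//B3LYP-D3(BJ)/def2-SVP in the gas phase that comes to 46.3 kcal/mol. The last level in line also differs in both, and there the step has a barrier in electronic energy above the reactant at its lowest located minimum at PBE0-D3(BJ)/def2-TZVP//B3LYP-D3(BJ)/def2-SVP in the gas phase that comes to 43.7 kcal/mol.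

Now the two ends of the path. The step carries a reaction energy of 5.1 kcal/mol in electronic energy between the separate, relaxed molecules of the two sides at B3LYP-D3(BJ)/def2-SVP in the gas phase. With the basis set changed, the calculation has a reaction energy of 4.9 kcal/mol in electronic energy between the separate, relaxed molecules of the two sides at B3LYP-D3(BJ)/6-31G(d)//B3LYP-D3(BJ)/def2-SVP in the gas phase. The next level brings a reaction energy of 3.9 kcal/mol in electronic energy between the separate, relaxed molecules of the two sides at M06-2X/6-311+G(d,p)//B3LYP-D3(BJ)/def2-SVP in the gas phase, and the last in line brings a reaction energy of 4.4 kcal/mol in electronic energy between the separate, relaxed molecules of the two sides at PBE0-D3(BJ)/def2-TZVP//B3LYP-D3(BJ)/def2-SVP in the gas phase.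

How far does each barrier sit from the figure at the geometry's own level? For the basis set alone, in electronic energy in the gas phase, the change from B3LYP-D3(BJ)/def2-SVP to B3LYP-D3(BJ)/6-31G(d)//B3LYP-D3(BJ)/def2-SVP moves the barrier, counted from the reactant at its lowest located minimum, by 0.8 kcal/mol, which counts as about the same. For the next level, in electronic energy in the gas phase, the change from B3LYP-D3(BJ)/def2-SVP to M06-2X/6-311+G(d,p)//B3LYP-D3(BJ)/def2-SVP lowers the barrier, counted from the reactant at its lowest located minimum, by 3.6 kcal/mol. For the last one, in electronic energy in the gas phase, the change from B3LYP-D3(BJ)/def2-SVP to PBE0-D3(BJ)/def2-TZVP//B3LYP-D3(BJ)/def2-SVP lowers the barrier, counted from the reactant at its lowest located minimum, by 6.2 kcal/mol.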